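`C/[N:6]=[CH:4]/[CH:3]=[C:9](/c1cccc([N+](=O)[O-])c1)[CH3:7]>>C[NH:6]/[CH:4]=[CH:3]\[C:9](c1cccc([N+](=O)[O-])c1)=[CH2:7]`

`C/[N:6]=[CH:4]/[CH:3]=[C:9](/C#N)[CH3:7]>>C[NH:6]/[CH:4]=[CH:3]\[C:9](C#N)=[CH2:7]`

One class holds both reactions shown: taken from left to right as drawn, either one is a [1,5] sigmatropic shift of hydrogen from a methyl group, cis to the imine carbon and facing the lone pair of nitrogen, to the nitrogen of a 1-azadiene, giving a dienamine.

One group differs between the two reactions, the group on C9: the 3-nitrophenyl member has a 3-nitrophenyl ring there, the cyano member a cyano group. On the left-hand side of each reaction stands an azadiene, a chain of N6, C4, C3 and C9 with double bonds at C4-N6 and C9-C3. C9 also carries the methyl group C7, and H7 is one of the hydrogens of that methyl group. On the right-hand side stands a dienamine: C7 is a methylene end, and the former H7 is bonded to N6. In both members the right-hand side has one bond that the left-hand side lacks, H7-N6, and H7-C7 is gone. C4-N6 drops to a single bond, and C9-C3 drops to a single bond. C7-C9 rises to a double bond, and C3-C4 rises to a double bond. On both sides the changed group is bonded directly to C9, an atom whose bonds change, and C9 lies next to C7 and C3. The nitro group of the 3-nitrophenyl member is further off, on the ring carbon meta to the attachment to C9.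

Structures are not part of the comparison: reactants and products are those optimised at B3LYP-D3(BJ)/def2-SVP for both levels; neither the kind of energy nor the medium changes: each number is an electronic reaction energy in the gas phase; a reaction energy is, for both members, the difference between the reactant and the product, each at its lowest located minimum, left-hand side subtracted from right-hand side; two reaction energies within 1.0 kcal/mol of each other are too close to call; otherwise the more negative one is named as the lower.

At B3LYP/def2-SVP, 2.5 kcal/mol is computed as the reaction energy of the 3-nitrophenyl member, 1.0 kcal/mol as that of the cyano member: a difference of 1.5 kcal/mol, and the cyano member lies lower.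

Taken at B3LYP-D3(BJ)/def2-SVP, the reaction energy is 2.0 kcal/mol in the 3-nitrophenyl member's case and 0.0 kcal/mol in the cyano member's; the two differ by 2.0 kcal/mol, with the cyano member the lower.

The difference, the cyano member's reaction energy less the 3-nitrophenyl member's, is what a formal exchange would cost or give: the cyano member's reaction forwards together with the 3-nitrophenyl member's backwards.

The step from B3LYP/def2-SVP to B3LYP-D3(BJ)/def2-SVP changes the reaction energy of the 3-nitrophenyl member by -0.5 kcal/mol and that of the cyano member by -1.0 kcal/mol; with its sign, the difference is -1.5 kcal/mol before and -2.0 kcal/mol after the change, 0.5 kcal/mol apart.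

In this class, where 163 pairs of 135 reactions are counted, a reaction energy shifts by 0.5 kcal/mol in the median, a difference by 0.3 kcal/mol (sizes only); eight in ten differences change by 1.1 kcal/mol at most; a lower member is named at B3LYP/def2-SVP in 123 pairs; at B3LYP-D3(BJ)/def2-SVP that member stays lower in 104, gives way in none, and the call is too close in 19; this pair was itself counted for the class.

If a further pair from the class is to be judged, take the difference at B3LYP-D3(BJ)/def2-SVP to be its value at B3LYP/def2-SVP: within 1.1 kcal/mol of that value eight times out of ten; the lower member stays the lower in 104 of 123 pairs that can be ranked; one reaction energy alone shifts by 0.5 kcal/mol in the median, more than the 0.3 kcal/mol of a difference but short of double; what is measured is the change of level, not the error of either level.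

Held against that rule, this pair's difference changes by 0.5 kcal/mol, within the rule's 1.1 kcal/mol; the cyano member stays the lower member, at B3LYP/def2-SVP and at B3LYP-D3(BJ)/def2-SVP.

How often such an estimate holds was counted on some computed cases of the class; for further cases it may hold less often.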